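`F[B-:7](F)([CH2:4][CH:6]=[CH2:9])[N+:8](Cc1ccoc1)=[CH2:3]`

Two fluorines sit on boron B7 and a furylmethyl group, a furan ring joined through a methylene, sits on nitrogen N8 in the step drawn as `F[B-:7](F)([CH2:4][CH:6]=[CH2:9])[N+:8](Cc1ccoc1)=[CH2:3]>>F[B:7](F)[N:8](Cc1ccoc1)[CH2:3][CH2:9][CH:6]=[CH2:4]`. The step drawn here, read from left to right, is a transfer of the allyl group from boron to the imine carbon within the adduct of an allylborane with an imine, over a ring of six, giving an aminoborane.

The reactant, `[CH2:9]=[CH:6][CH2:4][B-:7](F)(F)[N+:8](=[CH2:3])Cc1ccoc1`, is one molecule in which B7 and N8 are directly linked, and it carries two formal charges: minus on B7, plus on N8. B7 bears the allyl group through its methylene end C4; the chain runs on through C6 to the terminal methylene C9, and C6 and C9 share the double bond. N8 holds a methylene of its own, C3, by a double bond. C3 and C9 each carry two hydrogens as drawn, and they are the two carbons that become joined.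

The product, `[CH2:4]=[CH:6][CH2:9][CH2:3][N:8](Cc1ccoc1)[B:7](F)F`, is again one molecule, an aminoborane, with a neutral three-coordinate boron and a neutral three-coordinate nitrogen. The new bond is C9-C3, and C4-B7 breaks. N8-C3 drops to a single bond, C9-C6 drops to a single bond, and C6-C4 rises to a double bond. C4, bound to boron in the reactant, is the terminal methylene of the product's alkene, and the four carbons C3, C9, C6 and C4 form a butenyl chain on N8. At the saddle point, the reacting atoms B7, C4, C6, C9, C3 and N8 form a boat.

In this class one molecule becomes another; the level is B3LYP-D3(BJ)/def2-SVP in the gas phase, for geometries and harmonic frequencies too; for both reaction energies the reactant side's energy is taken off the product side's: a difference between the reactant and the product, each at its lowest located minimum. The correction of this step is +2.2 kcal/mol: its reaction energy is -25.4 kcal/mol in electronic energy and -23.2 kcal/mol with zero-point energy. Zero-point energy is what vibrations hold even at absolute zero, and the correction is its change from the reactant side to the product side; as many molecules leave as entered, and what changes is how stiff the vibrations are. Leaving the class aside and counting all 17,607 computed steps in which one molecule becomes another, none larger than 26 non-hydrogen atoms, 0.0 kcal/mol is the median correction, and from -0.9 kcal/mol to +1.9 kcal/mol lie four in five; for any such step of a class not counted here the rule by the count of molecules lets the electronic reaction energy stand as the estimate; margin 1.9 kcal/mol. Among 192 counted steps of this class the median correction is +1.8 kcal/mol; +1.5 kcal/mol to +2.1 kcal/mol holds four in five; the step told here stands over that range. With the class known, add 1.8 kcal/mol to a further step's electronic reaction energy to get the one with zero-point energy, with a margin of 0.3 kcal/mol, that range's farthest reach from its median, which covers at least four in five of the counted steps; the two margins come from how far the corrections scatter; the error of the level itself is in neither. This step by the count of molecules: -25.4 kcal/mol unchanged, against -23.2 kcal/mol from the calculation, a gap of 2.2 kcal/mol, outside the count's margin of 1.9 kcal/mol. The class's rule, worked likewise: -25.4 kcal/mol plus 1.8 kcal/mol gives -23.6 kcal/mol, and that lies 0.4 kcal/mol from the computed -23.2 kcal/mol, outside the class's margin of 0.3 kcal/mol; on this step the class's rule is the closer of the two.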